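`C[C:4]1=[CH:9][CH2:3][CH:6]=[C:5](c2ccc(Br)cc2)[CH2:11]1`

I start with the drawing. The ring has six carbons. C4 carries a methyl group. C5 carries a bromophenyl group, joined to the ring by a single bond. C4 and C5 are the two neighbours of C11, so both groups flank C11. C3 has C9 and C6 as neighbours, and these two carry only hydrogen. C3 holds H3. C11 holds H11. As drawn, C9-C4 and C5-C6 are the double bonds of the ring.

I write the reaction out: `C[C:4]1=[CH:9][CH2:3][CH:6]=[C:5](c2ccc(Br)cc2)[CH2:11]1>>C[c:4]1[cH:9][cH:3][cH:6][c:5](-c2ccc(Br)cc2)[cH:11]1.[H][H]`. On the right the ring is an arene, and the second product is dihydrogen.

As drawn, from left to right, this step is a loss of dihydrogen from a cyclohexa-1,4-diene to an arene.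

H3-C3 and C11-H11 break. H3-H11 forms. That much I can read off. I set out the forecaster's reasoning next. The forecaster pictured a single cyclic shift of six electrons through one transition state. It expected no intermediate on the way. The forecaster reasoned that the gain of the arene would arrive only once both hydrogens had largely left. It argued that two carbon-hydrogen bonds would have to be paid for before that gain was available. The methyl and aryl groups should help only slightly. The forecaster expected H3-C3 and C11-H11 to lengthen in step. The transition state should lie near the middle of the path.

I walk the path now. Energies are given in electronic energy at B3LYP-D3(BJ)/def2-SVP in the gas phase, unless something else is named, and a barrier is counted from the minimum at the reactant end of the path. Also, the charges are IAO charges and the bond orders are of Wiberg's kind, in the IAO basis.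

I watch H3-H11, H3-C3 and C11-H11. 25% into the stretch of the path in which the bonds change, the electronic energy at B3LYP-D3(BJ)/def2-SVP in the gas phase stands at 43.6 kcal/mol above the minimum at the reactant end of the path; H3-H11 is 1.18 Å long (bond order 0.25), H3-C3 is 1.41 Å long (0.62), C11-H11 is 1.39 Å long (0.63).

Where does the transition state lie? The transition state comes at 35% of the stretch of the path in which the bonds change. As to its place, the blind forecast that the transition state would be central holds: judged by how far the bond changes have come, the transition state is central.

How high is it? The calculation gives a barrier in electronic energy above the minimum at the reactant end of the path at B3LYP-D3(BJ)/def2-SVP in the gas phase that comes to 46.5 kcal/mol. Beside it stands a barrier in electronic energy above the minimum at the reactant end of the path at ωB97M-V/def2-TZVP//B3LYP-D3(BJ)/def2-SVP in the gas phase that comes to 50.1 kcal/mol. The blind forecast of 42.0 kcal/mol for the barrier in electronic energy above the minimum at the reactant end of the path at B3LYP-D3(BJ)/def2-SVP in the gas phase was 4.5 kcal/mol too low.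

How do H3-C3 and C11-H11 move along the path? Along the path H3-C3 and C11-H11 change together. On the sequence, the blind forecast that the two bonds would change together along the path is left without a verdict here.

Back to H3-H11, H3-C3 and C11-H11. 73% into the stretch of the path in which the bonds change, the electronic energy at B3LYP-D3(BJ)/def2-SVP in the gas phase stands at 32.4 kcal/mol above the minimum at the reactant end of the path; H3-H11 is 0.78 Å long (bond order 0.86), H3-C3 is 1.91 Å long (0.09), C11-H11 is 1.89 Å long (0.10). At 73% of that stretch the path is not yet at its end: the energy there lies 34.0 kcal/mol above the minimum at the product end of the path. I note a reaction energy of -1.6 kcal/mol in electronic energy between the minima at the two ends of the path at B3LYP-D3(BJ)/def2-SVP in the gas phase.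

How many stages does the path have? The blind forecast that the path would run in one stage holds: the path runs in one stage.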